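The forecaster thought first of a four-centre exchange, in which two bonds would break and two would form at once. The drawn structures set the frame. The reactant is `[H]/N=[C:3](\C)[CH2:8]O[C:2](=O)[NH2:5]`, and the products are `O=[C:2]1O[CH2:8]1` and `[H]/N=[C:3](/C)[NH2:5]`. In the reactant the methylene carbon C8 is bonded to the imine carbon C3 and to the chain oxygen, and that oxygen is bonded to the carbonyl carbon C2, which bears the amino nitrogen N5. On the product side C8, C2 and the oxygen make a ring of three atoms, and N5 is bonded to C3. Two bonds are new, C8-C2 forms and C3-N5 forms. Two are given up, C8-C3 breaks and C2-N5 breaks. The reacting atoms C2, N5, C3 and C8 form a ring of four atoms at the transition state.

The forecaster reasoned that a square arrangement of these four atoms would force the chain into a cramped geometry. It reasoned further that bond order would have to be shuffled through four sigma bonds with poor orbital alignment. The forecaster judged the product side costly as well, since a three-membered ring would be created and the carbonyl group would give up its amino partner. The forecaster held that the methyl group and the imine nitrogen on C3 would help little. From these reasons a very high barrier was expected. The forecaster argued that such a step should have a transition state resembling the products. The breaking bond from N5 to the carbonyl carbon was therefore expected to be strongly stretched, and the forming bond from N5 to the imine carbon was expected to be somewhat shorter than that, though still long.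

What does the saddle point look like in the calculation? Its geometry has lengths of 1.96 Å for C8-C2 and 1.55 Å for C3-N5 and 2.29 Å for C8-C3 and 1.55 Å for C2-N5 at the transition state. For what comes next, by bond order is meant the Wiberg bond order in the IAO basis, by charge the IAO charge, at B3LYP-D3(BJ)/def2-SVP on the data set's geometries. The two bonds to nitrogen appear as C3-N5 with a bond order of 0.80 at the transition state and C2-N5 with a bond order of 0.76. The two bonds to the methylene carbon appear as C8-C2 with a bond order of 0.26 and C8-C3 with a bond order of 0.28. On how far each forming bond has come: C8-C2 stands at 27% of its change in bond order, and C3-N5 stands at 68% of its change in bond order. For the breaking bonds, C8-C3 stands at 72% of its change in bond order, and C2-N5 stands at 36% of its change in bond order. Over the whole ring, on average the four forming and breaking bonds stand at 51% of their change in bond order. The calculation places -0.34 e on C8 and 0.58 e on C2.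

The question of height needs a convention: the level is B3LYP-D3/TZVP in the gas phase and the energies are given in electronic energy, unless something else is named; a barrier is counted from the reactant as the data set optimised it on its own. The energies are the RGD1 data set's own, at B3LYP-D3/TZVP; the set assigned the saddle point to this reaction with a trained classifier and reports no path followed from it at a DFT level; bond orders and charges are ours, at B3LYP-D3(BJ)/def2-SVP on the data set's geometries. The calculation gives a barrier of 100.6 kcal/mol in electronic energy at B3LYP-D3/TZVP in the gas phase (above the reactant as the data set optimised it on its own). Between the two sides it gives a reaction energy of 46.6 kcal/mol in electronic energy at B3LYP-D3/TZVP in the gas phase (between the molecules of the two sides, each as the data set optimised it on its own). For the back reaction it gives a reverse barrier of 54.0 kcal/mol in electronic energy at B3LYP-D3/TZVP in the gas phase (above the separate products, each as the data set optimised it on its own).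

The verdicts can now be taken item by item. On the height: the blind forecast of 68.0 kcal/mol for the barrier in electronic energy at B3LYP-D3/TZVP in the gas phase (above the reactant as the data set optimised it on its own) came out 32.6 kcal/mol too low. On the character of the saddle point: the blind forecast that the transition state would be late does not hold: this is a central transition state. On the forming bond to nitrogen: the blind forecast of 1.92 Å for C3-N5 at the transition state came out 0.37 Å too long. On the breaking bond to nitrogen: the forecast of 2.02 Å for C2-N5 came out 0.47 Å too long.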